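`C[SiH:1](C)[O:9]/[C:3](C(F)(F)F)=[CH:8]\[C:6](CC#N)=[O:7]`

Two methyl groups and a hydrogen sit on Si1, and Si1 sits on O9 in the step as drawn: `C[SiH:1](C)[O:9]/[C:3](C(F)(F)F)=[CH:8]\[C:6](CC#N)=[O:7]>>C[SiH:1](C)[O:7]/[C:6](CC#N)=[CH:8]\[C:3](C(F)(F)F)=[O:9]`. O9 is bonded to C3, which also bears the trifluoromethyl group. C3 is joined by a double bond to C8, and C8 is joined to C6. C6 bears the cyanomethyl group and the carbonyl oxygen O7.

The step drawn here, read from left to right, is a 1,5-shift of a silyl group between the two oxygens of a silyl enol ether of a 1,3-dicarbonyl compound.

O7-Si1 forms and O9-Si1 breaks. As drawn, C3-O9 rises to a double bond, O7-C6 drops to a single bond, C6-C8 rises to a double bond and C8-C3 drops to a single bond.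

What should this cost, and how should it run? The forecaster reasoned that silicon would accept a fifth ligand readily. It expected the trifluoromethyl group on C3 to drain electron density from O9, so that O9 would release silicon fairly easily. O7 should be the better nucleophile toward silicon, with the cyanomethyl group on C6 the weaker withdrawer. Both effects should lower the barrier. The forecaster expected the two ends of the path to lie close in energy, and it expected the transition state near the middle. The forecaster guessed that O7-Si1 would advance before O9-Si1 had lengthened much, since silicon could hold both partners. It pictured a single motion of silicon between the oxygens, and it expected one stage.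

To follow the path in numbers, note that barriers are counted from the minimum at the reactant end of the path; unless something else is named they are given in electronic energy, in the gas phase, at B3LYP-D3(BJ)/def2-SVP. For the bonds, the charges are IAO charges and the bond orders are of Wiberg's kind, in the IAO basis.

Take the two bonds at Si1, O7-Si1 and O9-Si1. 26% into the stretch of the path in which the bonds change, the electronic energy at B3LYP-D3(BJ)/def2-SVP in the gas phase stands at 7.5 kcal/mol above the minimum at the reactant end of the path; O7-Si1 is 2.22 Å long (bond order 0.23), O9-Si1 is 1.81 Å long (0.58).

Where does the transition state lie? The transition state comes at 46% of the stretch of the path in which the bonds change. The blind forecast that the transition state would be central holds: judged by how far the bond changes have come, the transition state is central.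

The climb to it comes out as a barrier of 10.3 kcal/mol in electronic energy above the minimum at the reactant end of the path at B3LYP-D3(BJ)/def2-SVP in the gas phase. Right beside it stands a barrier of 10.7 kcal/mol in electronic energy above the minimum at the reactant end of the path at ωB97M-V/def2-TZVP//B3LYP-D3(BJ)/def2-SVP in the gas phase. The blind forecast of 20.0 kcal/mol for the barrier in electronic energy above the minimum at the reactant end of the path at B3LYP-D3(BJ)/def2-SVP in the gas phase was 9.7 kcal/mol too high.

Do O7-Si1 and O9-Si1 change together or one after the other? O7-Si1 is half changed at 39% of the stretch of the path in which the bonds change; O9-Si1 is half changed at 55% of that stretch. The blind forecast that O7-Si1 would change before O9-Si1 along the path has the numbers leaning its way: they put O7-Si1 ahead, though not by enough on every measure for a firm call.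

And the shape of the path? The forecast that the path would run in one stage does not hold: the path runs in two stages through a single transition state, with no minimum between them.

Once more, the atoms O7 and O9 around Si1. 75% into the stretch of the path in which the bonds change, the electronic energy at B3LYP-D3(BJ)/def2-SVP in the gas phase stands at 6.4 kcal/mol above the minimum at the reactant end of the path; O7-Si1 is 1.81 Å long (bond order 0.60), O9-Si1 is 2.26 Å long (0.19).

The point at 75% of that stretch is not the path's end: its energy stands 5.0 kcal/mol above the minimum at the product end of the path. The calculation gives a reaction energy of 1.4 kcal/mol in electronic energy between the minima at the two ends of the path at B3LYP-D3(BJ)/def2-SVP in the gas phase.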